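`CC(C)(C)[C:8]1=[CH:2][C@H:4](C)[S:1](=O)(=O)[CH2:5]1>>CC(C)(C)[C:8](/[CH:2]=[CH:4]/C)=[CH2:5].O=[S:1]=O`

`CC(=O)[C:8]1=[CH:2][C@H:4](C)[S:1](=O)(=O)[CH2:5]1>>CC(=O)[C:8](/[CH:2]=[CH:4]/C)=[CH2:5].O=[S:1]=O`

The pair shown is made of two reactions of a single class: each time, from left to right as drawn, a cheletropic loss of sulfur dioxide from a 3-sulfolene to a diene.

Both the tert-butyl member and the acetyl member have on the left-hand side one molecule, a five-membered ring of S1, C4, C2, C8 and C5, in which S1 carries two oxygen atoms, C4 carries a methyl group and a double bond joins C2 and C8. On the right-hand side of each stand two molecules: sulfur dioxide, made of S1 and its two oxygen atoms, and an open-chain diene with the carbon chain C5, C8, C2, C4. C4-S1 breaks and C5-S1 breaks, so the ring is gone. C4-C2 rises to a double bond, C8-C5 rises to a double bond, and C2-C8 drops to a single bond. C4, a stereocentre on the left-hand side, is a doubly bonded carbon on the right-hand side, and its double bond is drawn trans. The one group that is changed stands on C8: a tert-butyl group in the tert-butyl member, an acetyl group in the acetyl member. On both sides it sits directly on C8, an atom whose bonds change, next to C2 and C5. On the right-hand side, C5 is the methylene end of the diene, double-bonded to the carbon that bears the group.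

One definition serves both members: right-hand side less left-hand side, taken between the separate, relaxed molecules of the two sides; which member has the lower, that is the more negative, reaction energy is said only for differences above 1.0 kcal/mol; neither the kind of energy nor the medium changes: each number is an electronic reaction energy in the gas phase; the same structures, those optimised at B3LYP-D3(BJ)/def2-SVP, are used at both levels.

The reaction energies at B3LYP/def2-SVP are 5.5 kcal/mol (the tert-butyl member) and 3.0 kcal/mol (the acetyl member); the difference comes to 2.5 kcal/mol, and the lower value belongs to the acetyl member.

At B3LYP-D3(BJ)/def2-SVP the tert-butyl member shows a reaction energy of 13.5 kcal/mol, the acetyl member one of 10.8 kcal/mol: a difference of 2.7 kcal/mol, and the acetyl member lies lower.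

On paper, the acetyl member's reaction forwards and the tert-butyl member's backwards add up to an exchange, whose energy is the acetyl member's reaction energy less the tert-butyl member's.

The step from B3LYP/def2-SVP to B3LYP-D3(BJ)/def2-SVP changes the reaction energy of the tert-butyl member by +8.0 kcal/mol and that of the acetyl member by +7.8 kcal/mol; that takes the difference from -2.5 kcal/mol to -2.7 kcal/mol: a change of 0.2 kcal/mol.

The count for this class covers 438 pairs built from 294 reactions: signs aside, the median is 7.8 kcal/mol for a reaction energy's shift and 0.4 kcal/mol for a difference's change, and 1.1 kcal/mol bounds the change in eight pairs out of ten; of 334 pairs with a lower member at B3LYP/def2-SVP, that member is still the lower at B3LYP-D3(BJ)/def2-SVP in 312, the other one in none, and the call is too close in 22; the pairs counted for the class include this pair.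

For a pair of the class that was not counted, the difference at B3LYP/def2-SVP is kept as the estimate at B3LYP-D3(BJ)/def2-SVP, with 1.1 kcal/mol either way covering eight cases out of ten; the ranking is kept in 312 of 334 ranked pairs; for a single reaction energy the median shift is 7.8 kcal/mol: at least twice a difference's 0.4 kcal/mol; the 1.1 kcal/mol reflects how the differences scatter, not how accurate either level is.

In this pair the difference changes by 0.2 kcal/mol, within the rule's 1.1 kcal/mol; at B3LYP/def2-SVP as at B3LYP-D3(BJ)/def2-SVP, the lower reaction energy belongs to the acetyl member.

How often such an estimate holds was counted on some computed cases of the class; for further cases it may hold less often.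

The reaction energies are better taken from ωB97M-V/def2-TZVP, which on the same geometries gives +21.6 kcal/mol for the tert-butyl member and +20.2 kcal/mol for the acetyl member.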